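Notes to self, start with what sits at the reacting atoms. In `[CH:4]#[C:6]Cc1ccc([N+](=O)[O-])cc1` the reacting end is a terminal alkyne: C4 carries one hydrogen and its triple bond to C6. C6 carries a methylene group, and that methylene links it to a benzene ring with a nitro group para to the link. In `C[S:7][OH:3]` S7 has two neighbours, a methyl group and O3, and O3 carries H3.

The step as drawn: `O=[N+]([O-])c1ccc(C[C:6]#[CH:4])cc1.C[S:7][OH:3]>>C[S@:7]([C:6](Cc1ccc([N+](=O)[O-])cc1)=[CH2:4])=[O:3]`.

As drawn, from left to right, this step is a syn addition of a sulfenic acid to an alkyne over five centres, giving the vinyl sulfoxide.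

Now the bonds, one at a time. O3-H3 breaks, and H3 ends up on the terminal carbon: C4-H3 forms. The sulfur goes to the other alkyne carbon, the one with the methylene group: C6-S7 forms. Both new bonds land on the alkyne carbons, one on each. C4-C6 is a triple bond in the alkyne and is drawn as a double bond in the product.

What is new in the product, `[CH2:4]=[C:6](Cc1ccc([N+](=O)[O-])cc1)[S@@:7](C)=[O:3]`: C4 is now a terminal methylene carbon, bearing the former H3 next to its original hydrogen. C6 now bears S7. S7 has three neighbours, the methyl group, C6 and O3, with the sulfur-oxygen bond drawn double, and the drawing gives this sulfur a defined stereo configuration. O3 bears no hydrogen any more.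

Geometries from B3LYP-D3(BJ)/def2-SVP; on them electronic energies in the gas phase, barriers from the separated molecules.

The barrier of this step: 5.1 kcal/mol at B3LYP-D3(BJ)/def2-SVP; 7.1 kcal/mol at B3LYP-D3(BJ)/def2-TZVP; the move, +2.0 kcal/mol.

In its class the 338 steps computed alike have a median move of +1.7 kcal/mol; eight of ten of those steps lie between +1.2 kcal/mol and +2.8 kcal/mol: this step lies inside that span.

For a next step of this class computed alike, add the class's median to its barrier at B3LYP-D3(BJ)/def2-SVP and allow 1.1 kcal/mol either way for the barrier at B3LYP-D3(BJ)/def2-TZVP: in eight of ten cases or more a counted step stayed within the allowance.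

With nothing added this step's barriers at B3LYP-D3(BJ)/def2-SVP and at B3LYP-D3(BJ)/def2-TZVP lie 2.0 kcal/mol apart; the sum with the median, 6.8 kcal/mol, is 0.3 kcal/mol off, within the allowance.

This step is one of the 338 steps counted.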